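Question: what does "the barrier" mean for the methyl transfer `CC(C)[O-:8].[CH3:9][F:2]>>CC(C)[O:8][CH3:9].[F-:2]`, and how does its value depend on the kind of energy and on the starting point of the count?

Read the structures as drawn. In `CC(C)[O-:8]` the oxygen O8 bears the negative formal charge and sits on a carbon that carries two methyl groups and one hydrogen. In `[CH3:9][F:2]` the carbon C9 holds three hydrogens and the fluorine F2, and nothing else. The products are the ether `[CH3:9][O:8]C(C)C` and the free anion `[F-:2]`. One bond, O8-C9, forms, and one bond, C9-F2, breaks, in the same step. There is one saddle point to describe. How high does it lie, in which kind of energy, and counted from where?

A convention comes before any value: the level is ωB97M-V/def2-TZVP//B3LYP-D3(BJ)/ma-def2-SVP (with p functions on hydrogen) in a conductor-like polarizable continuum model of acetonitrile and the energies are given in electronic energy, unless something else is named; a barrier is counted from the separated molecules; the geometries were optimised in that medium too. Under that convention the calculation gives a barrier in electronic energy above the separated molecules at ωB97M-V/def2-TZVP//B3LYP-D3(BJ)/ma-def2-SVP (with p functions on hydrogen) in a conductor-like polarizable continuum model of acetonitrile that comes to 12.4 kcal/mol.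

Now the kind of energy changes, step by step. Zero-point energy is the vibrational energy that a molecule keeps even in its lowest vibrational state. With this term included, going from electronic energy to electronic energy with zero-point energy at B3LYP-D3(BJ)/ma-def2-SVP (with p functions on hydrogen) in a conductor-like polarizable continuum model of acetonitrile moves the barrier, counted from the separated molecules, by 0.5 kcal/mol, which counts as about the same. For the thermal terms that lead to the enthalpy, going from electronic energy to enthalpy at B3LYP-D3(BJ)/ma-def2-SVP (with p functions on hydrogen) in a conductor-like polarizable continuum model of acetonitrile moves the barrier, counted from the separated molecules, by 0.3 kcal/mol, which counts as about the same. What does the step to free energy do? Here going from electronic energy to free energy (harmonic, 1 atm) at B3LYP-D3(BJ)/ma-def2-SVP (with p functions on hydrogen) in a conductor-like polarizable continuum model of acetonitrile raises the barrier, counted from the separated molecules, by 10.0 kcal/mol. With the low modes treated in the other way, going from electronic energy to free energy (low modes after Grimme, 1 atm) at B3LYP-D3(BJ)/ma-def2-SVP (with p functions on hydrogen) in a conductor-like polarizable continuum model of acetonitrile raises the barrier, counted from the separated molecules, by 10.5 kcal/mol. The standard state is the remaining choice, and going from electronic energy to free energy (low modes after Grimme, 1 M) at B3LYP-D3(BJ)/ma-def2-SVP (with p functions on hydrogen) in a conductor-like polarizable continuum model of acetonitrile raises the barrier, counted from the separated molecules, by 8.6 kcal/mol. At the end of this chain the computed value is a barrier in free energy (low modes after Grimme, 1 M) above the separated molecules at ωB97M-V/def2-TZVP//B3LYP-D3(BJ)/ma-def2-SVP (with p functions on hydrogen) in a conductor-like polarizable continuum model of acetonitrile that comes to 21.0 kcal/mol.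

The second question is the starting point. Two reacting molecules offer two places from which to count. How far apart do the two zeros lie? On the surface of the geometries, counted from the complex of the two partners the barrier in electronic energy at B3LYP-D3(BJ)/ma-def2-SVP (with p functions on hydrogen) in a conductor-like polarizable continuum model of acetonitrile is 1.6 kcal/mol higher than counted from the separated molecules. The depth of the complex is no sharp number here: in a double-zeta basis close partners borrow each other's basis functions, and that lowers both the complex and the transition state by a few kcal/mol against the separated molecules. For the saddle point itself, the count from that complex yields a barrier in electronic energy above the complex of the two partners at ωB97M-V/def2-TZVP//B3LYP-D3(BJ)/ma-def2-SVP (with p functions on hydrogen) in a conductor-like polarizable continuum model of acetonitrile that comes to 14.2 kcal/mol.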